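Which bonds have to be made and broken, between which labelled atoms, in `N#C[C:11]1=[C:5](C#N)[C@@H:3]2[CH2:6][CH2:8][C@H:1]1[CH:2]=[C:9]2c1c(F)c(F)c(F)c(F)c1F>>N#C[c:11]1[c:5](C#N)[cH:3][c:9](-c2c(F)c(F)c(F)c(F)c2F)[cH:2][cH:1]1.[CH2:6]=[CH2:8]`?

The step drawn here, read from left to right, is a retro-Diels-Alder loss of an alkene from a bicyclooctadiene to an arene.

The reactant is a bicyclic skeleton of eight ring carbons, with two bridgehead carbons joined by three bridges of two carbons each. C3 and C1 are those bridgeheads, and each carries one hydrogen. One bridge is the double bond C5-C11, with a cyano group on each of its carbons; C5 is bonded to C3, and C11 to C1. A second bridge is the double bond C2-C9: C9 is bonded to C3 and carries a pentafluorophenyl group, while C2 is bonded to C1 and carries one hydrogen. The third bridge is the saturated pair C6-C8, two methylene carbons, with C6 bonded to C3 and C8 bonded to C1.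

Two bonds break: C3-C6 and C1-C8. The methylene carbons are then held only by C6-C8, which rises to a double bond, and that molecule is ethene, `C=C`. The other product, `N#C[c:11]1[cH:1][cH:2][c:9](-c2c(F)c(F)c(F)c(F)c2F)[cH:3][c:5]1C#N`, is a benzene ring built from C11, C5, C3, C9, C2 and C1. C3-C5, C3-C9, C11-C1 and C1-C2, single bonds in the reactant, gain double-bond character in that ring. C5-C11 and C2-C9, double bonds in the reactant, stand there as ring bonds of the arene. No pair of atoms that was apart in the reactant is bonded on the product side. In the arene, C9 with its pentafluorophenyl group stands para to C11 and meta to C5.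

The comparison is of electronic energies in the gas phase; only the level of the energy changes: the geometries are those of B3LYP-D3(BJ)/def2-SVP; each reaction energy is taken between the separate, relaxed molecules of the two sides.

For this step the calculation gives a reaction energy of -1.6 kcal/mol at B3LYP/def2-SVP and of 6.2 kcal/mol at B3LYP-D3(BJ)/def2-SVP; that is a shift of +7.8 kcal/mol; the two levels give the reaction energy opposite signs.

Over 149 counted steps of this class, the same change of level shifts the reaction energy by +8.0 kcal/mol in the median, by +7.2 kcal/mol to +9.4 kcal/mol in eight of ten; this step is among those counted and lies inside that span.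

On a further step of the class, the class's rule gives its reaction energy at B3LYP-D3(BJ)/def2-SVP as the one at B3LYP/def2-SVP plus 8.0 kcal/mol, give or take 1.4 kcal/mol, as far as that span reaches from the median; the margin tells how well the one level can stand in for the other in this class, not how accurate either is.

On this step: -1.6 kcal/mol plus 8.0 kcal/mol gives 6.4 kcal/mol; at B3LYP-D3(BJ)/def2-SVP the calculation gives 6.2 kcal/mol; the difference, 0.2 kcal/mol, is inside the margin.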